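`C1CC([C:1]#[N+:7][N-:3][CH:8]=[CH2:9])C1`

A cyclobutyl group sits on C1, the carbon end of the chain of C1, N7 and N3, and a vinyl group sits on N3, with C8 bonded to N3 and C9 as its methylene end. The reaction as drawn is `C1CC([C:1]#[N+:7][N-:3][CH:8]=[CH2:9])C1>>C1CC([C:1]2=[N:7][N:3]=[CH:8][CH2:9]2)C1`. The step drawn here, read from left to right, is a 1,5-electrocyclisation of an N-vinyl nitrile imine. In the reactant, C1 and N7 share a triple bond, C8 and C9 share a double bond, N7 carries a formal positive charge and N3 a formal negative charge. C8 bears one hydrogen and C9 two. The product is a five-membered ring of C1, N7, N3, C8 and C9, with its two nitrogens adjacent and no formal charge on any atom. C1-C9 is the new bond, it closes the ring, and no bond is lost. C1-N7 is a double bond in the product, C8-C9 drops to a single bond, and N3-C8 rises to a double bond. C9 is a ring methylene between C1 and C8.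

Reaction energies are differences between the reactant and the product, each at its lowest located minimum; both levels are run on one set of geometries, from B3LYP-D3(BJ)/def2-SVP; electronic energies in the gas phase are used throughout. From B3LYP-D3(BJ)/def2-SVP to ωB97M-V/def2-TZVP this step's reaction energy goes from -37.4 kcal/mol to -48.4 kcal/mol: the reaction energy shifts by -11.0 kcal/mol. Among the 133 steps counted for this class, shifts run from -12.4 kcal/mol to -10.3 kcal/mol in eight cases of ten, with a median of -11.2 kcal/mol; this step, one of those counted, lies inside that span. As to a further step of the class, the estimate of the reaction energy at ωB97M-V/def2-TZVP is the value at B3LYP-D3(BJ)/def2-SVP less 11.2 kcal/mol, usually to within 1.2 kcal/mol, that span's farthest reach from its median; that margin is on the change of level alone. Applied to this step, the rule turns -37.4 kcal/mol into -48.6 kcal/mol (less 11.2 kcal/mol), where ωB97M-V/def2-TZVP gives -48.4 kcal/mol, 0.2 kcal/mol away, inside the margin.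

How often such an estimate holds was counted on some computed cases of the class; for further cases it may hold less often.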